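`C[CH:8]=[N+:7]=[N-:1].CCN(C)[C:9]#[N:6]>>CCN(C)[C:9]1=[N:6][N:1]=[N:7][C@H:8]1C`

`[CH2:8]=[N+:7]=[N-:1].CCN(C)[C:9]#[N:6]>>CCN(C)[C:9]1=[N:6][N:1]=[N:7][CH2:8]1`

Each of the two reactions drawn here, read from left to right, is a 1,3-dipolar cycloaddition of a diazo compound to a cyano group.

The methyl member and the hydrogen member share one partner: its cyano group, C9 triple-bonded to N6, sits on a nitrogen that carries an ethyl and a methyl group. Both also use the same three-atom diazo chain: carbon C8, central nitrogen N7 with the formal plus charge, and end nitrogen N1 with the formal minus charge. The bond changes are shared as well. Two bonds form: C8-C9 and N1-N6. C8-N7 drops to a single bond. C9-N6, drawn triple in the partner, is drawn double in the product. No atom pair bonded at the start comes apart. The one change between the two reactions is the group on C8: the methyl member starts from diazoethane, with a methyl group and a hydrogen on C8, and the hydrogen member starts from diazomethane, with two hydrogens on C8. That group sits directly on an atom of a new bond. Each product is a neutral five-membered ring of C8, C9, N6, N1 and N7, with N1 double-bonded to N7 and the amino nitrogen still on C9. In the methyl member's product, C8 is a stereocentre.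

The kind of energy and the medium stay the same throughout: electronic energy, in the gas phase; a gap is called only where it is larger than 1.0 kcal/mol; for either member a barrier is the height above the separated molecules; each structure is the one optimised at B3LYP-D3(BJ)/def2-SVP, whatever the level of its energy.

The methyl member comes to a barrier of 20.9 kcal/mol at M06-2X/def2-TZVP, the hydrogen member to one of 22.7 kcal/mol; the methyl member's is the lower by 1.8 kcal/mol.

At ωB97M-V/def2-TZVP, the methyl member has a barrier of 18.9 kcal/mol and the hydrogen member one of 21.1 kcal/mol; the methyl member's is the lower by 2.2 kcal/mol.

The change from M06-2X/def2-TZVP to ωB97M-V/def2-TZVP moves the methyl member's barrier by -2.0 kcal/mol and the hydrogen member's by -1.6 kcal/mol; the hydrogen member's barrier less the methyl member's makes a gap of +1.8 kcal/mol before the change and of +2.2 kcal/mol after, a move of 0.4 kcal/mol.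

Taking the counted pairs of the class together, 47 pairs of 39 reactions, the sizes of the moves have these medians: 1.3 kcal/mol for a barrier, 0.4 kcal/mol for a gap; for eight of ten gaps the move is 1.2 kcal/mol or less; of the 37 pairs whose gap is called at M06-2X/def2-TZVP, the order at ωB97M-V/def2-TZVP is the same in 35, the reverse in none and too close to call in 2; this pair is among those counted.

Where a further pair of the class comes in, the gap at M06-2X/def2-TZVP carries over to ωB97M-V/def2-TZVP as it is, within 1.2 kcal/mol in eight cases of ten; a barrier by itself moves by 1.3 kcal/mol in the median, at least twice as far as a gap (0.4 kcal/mol); how true either level is lies outside these numbers.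

With 0.4 kcal/mol, the move of this pair's gap lies within the allowance of 1.2 kcal/mol; the pair's order holds: the methyl member has the lower barrier at M06-2X/def2-TZVP and at ωB97M-V/def2-TZVP.

How often such an estimate holds was counted on some computed cases of the class; for further cases it may hold less often.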